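The question is how high the barrier of the step `C/[C:5](C1OCCO1)=[S+:7]\[O-:3].CC(=O)[C:1]#[CH:8]>>CC(=O)[C:1]1=[CH:8][O:3][S:7][C@@:5]1(C)C1OCCO1` is and what that number stands for. C5 carries a methyl group and a dioxolanyl group and is double-bonded to S7, and S7 bears O3, with a positive formal charge on S7 and a negative one on O3. In the alkyne, C1 carries the acetyl group and C8 carries one hydrogen. The step drawn here, read from left to right, is a 1,3-dipolar cycloaddition of a sulfine (a thiocarbonyl oxide) to an alkyne. Two bonds form, C5-C1 and O3-C8. C5-S7 drops to a single bond and C1-C8 drops to a double bond. The product holds a five-membered ring of C1, C8, O3, S7 and C5.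

The forecaster reasoned that the acetyl group would polarise the alkyne and draw the sulfine carbon toward C8. It concluded that joining C5 to C1 would be the electronically less favoured sense. It also expected the methyl and dioxolanyl groups on C5 to hinder the approach to the acetyl-bearing C1. The forecaster assumed that the sulfine would be a weakly polarised dipole. Both points on the alkyne end were expected to push the barrier upward. For the whole step, the forecaster reasoned that the new carbon-carbon and carbon-oxygen sigma bonds would outweigh the pi bonds given up and the weak sulfur-oxygen single bond, so it expected an exothermic reaction.

Now for the calculation. Barriers are counted from the separated molecules; unless something else is named they are given in electronic energy, in the gas phase, at ωB97M-V/def2-TZVP//B3LYP-D3(BJ)/def2-SVP. The saddle point lies at a barrier in electronic energy above the separated molecules at ωB97M-V/def2-TZVP//B3LYP-D3(BJ)/def2-SVP in the gas phase that comes to 17.6 kcal/mol. The blind forecast of 22.0 kcal/mol for the barrier in electronic energy above the separated molecules at ωB97M-V/def2-TZVP//B3LYP-D3(BJ)/def2-SVP in the gas phase was 4.4 kcal/mol too high.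

Going from electronic energy to electronic energy with zero-point energy at B3LYP-D3(BJ)/def2-SVP in the gas phase raises the barrier, counted from the separated molecules, by 1.4 kcal/mol. That correction leaves a barrier in electronic energy with zero-point energy above the separated molecules at ωB97M-V/def2-TZVP//B3LYP-D3(BJ)/def2-SVP in the gas phase that comes to 19.0 kcal/mol.

The enthalpy of activation is the enthalpy difference between the saddle point and the separated molecules: the electronic energy difference plus the zero-point, thermal and pressure-volume terms. For this kind of energy the calculation arrives at a barrier in enthalpy above the separated molecules at ωB97M-V/def2-TZVP//B3LYP-D3(BJ)/def2-SVP in the gas phase that comes to 18.3 kcal/mol. Going from electronic energy to enthalpy at B3LYP-D3(BJ)/def2-SVP in the gas phase moves the barrier, counted from the separated molecules, by 0.7 kcal/mol, which counts as about the same.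

Free energy comes next, with a barrier in free energy (harmonic, 1 atm) above the separated molecules at ωB97M-V/def2-TZVP//B3LYP-D3(BJ)/def2-SVP in the gas phase that comes to 32.7 kcal/mol. Going from electronic energy to free energy (harmonic, 1 atm) at B3LYP-D3(BJ)/def2-SVP in the gas phase raises the barrier, counted from the separated molecules, by 15.1 kcal/mol. The treatment of the low modes is the following choice, and it yields a barrier in free energy (low modes after Grimme, 1 atm) above the separated molecules at ωB97M-V/def2-TZVP//B3LYP-D3(BJ)/def2-SVP in the gas phase that comes to 33.2 kcal/mol. Going from electronic energy to free energy (low modes after Grimme, 1 atm) at B3LYP-D3(BJ)/def2-SVP in the gas phase raises the barrier, counted from the separated molecules, by 15.6 kcal/mol. The standard state is the remaining choice, which brings a barrier in free energy (harmonic, 1 M) above the separated molecules at ωB97M-V/def2-TZVP//B3LYP-D3(BJ)/def2-SVP in the gas phase that comes to 30.8 kcal/mol. Going from electronic energy to free energy (harmonic, 1 M) at B3LYP-D3(BJ)/def2-SVP in the gas phase raises the barrier, counted from the separated molecules, by 13.2 kcal/mol. Applying both treatments yields a barrier in free energy (low modes after Grimme, 1 M) above the separated molecules at ωB97M-V/def2-TZVP//B3LYP-D3(BJ)/def2-SVP in the gas phase that comes to 31.3 kcal/mol. Going from electronic energy to free energy (low modes after Grimme, 1 M) at B3LYP-D3(BJ)/def2-SVP in the gas phase raises the barrier, counted from the separated molecules, by 13.7 kcal/mol.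

What remains is where the step leads. The path has a -52.3 kcal/mol reaction energy in electronic energy between the minima at the two ends of the path at ωB97M-V/def2-TZVP//B3LYP-D3(BJ)/def2-SVP in the gas phase. It also has a -61.2 kcal/mol reaction energy in electronic energy between the minima at the two ends of the path at B3LYP-D3(BJ)/def2-SVP in the gas phase. The separated molecules give a -60.4 kcal/mol reaction energy in electronic energy between the separate, relaxed molecules of the two sides at ωB97M-V/def2-TZVP//B3LYP-D3(BJ)/def2-SVP in the gas phase. The blind forecast of -35.0 kcal/mol for the reaction energy in electronic energy between the separate, relaxed molecules of the two sides at ωB97M-V/def2-TZVP//B3LYP-D3(BJ)/def2-SVP in the gas phase was 25.4 kcal/mol too high.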